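Which bonds have to break in `O=[S@:1]1[CH2:9][CH:3]=[CH:2][C@H:6](c2cccc(Cl)c2)[O:7]1>>O=[S:1]=[O:7].Clc1cccc(/[CH:6]=[CH:2]/[CH:3]=[CH2:9])c1`? C9-S1 and C6-O7: you can read both straight off the labels. The step drawn here, read from left to right, is a retro-hetero-Diels-Alder loss of sulfur dioxide from a sultine to a diene. What do you have on the left? A six-membered ring of S1, O7, C6, C2, C3 and C9, with a double bond between C2 and C3. S1 is a stereocentre: it stands between O7 and C9 and carries an exocyclic oxygen by a double bond. C9 is a methylene group. C6 is the other stereocentre, and it bears one hydrogen and a meta-chlorophenyl group. And on the right? Two separate molecules: sulfur dioxide, `O=[S:1]=[O:7]`, which holds S1 and O7, and the open-chain diene `[CH2:9]=[CH:3]/[CH:2]=[CH:6]/c1cccc(Cl)c1`, with C9 as its terminal methylene and C6 at the other end carrying the aryl ring. Which bonds are new? No pair of atoms gets a fresh bond. What happens along the chain, then? C9-C3 rises to a double bond. C2-C6 rises to a double bond, and across it the aryl ring and C3 are drawn trans. C3-C2 drops to a single bond. At sulfur, O7-S1 rises to a double bond. Each reaction energy is taken between the separate, relaxed molecules of the two sides; one set of geometries, optimised at B3LYP-D3(BJ)/def2-SVP, serves both levels; all energies are electronic energies in the gas phase. This step's reaction energy is 1.9 kcal/mol at B3LYP/def2-SVP and 9.6 kcal/mol at B3LYP-D3(BJ)/def2-SVP: a shift of +7.7 kcal/mol. For this class (326 counted steps), shifts run from +6.0 kcal/mol to +8.9 kcal/mol in eight cases of ten, with a median of +7.7 kcal/mol; this step is among those counted and lies inside that span. For a further step in this class, the estimate of the reaction energy at B3LYP-D3(BJ)/def2-SVP is the value at B3LYP/def2-SVP plus 7.7 kcal/mol; 1.7 kcal/mol is the margin, as far as that span reaches from the median; that margin is on the change of level alone. On this step 1.9 kcal/mol plus 7.7 kcal/mol gives 9.6 kcal/mol, which is the value computed at B3LYP-D3(BJ)/def2-SVP to the tenth.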